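Look at what sits on the reacting atoms in `CCC(=O)[N-:4][N+:3](C)=[CH2:5].FC(F)(F)[C:9]#[CH:2]>>CCC(=O)[N:4]1[N:3](C)[CH2:5][C:9](C(F)(F)F)=[CH:2]1`. N4 carries an acyl group and a formal negative charge. Its neighbour N3 carries a methyl group and a formal positive charge, and N3 is double-bonded to the methylene end C5. On the alkyne, C9 carries the trifluoromethyl group and C2 carries one hydrogen.

The step drawn here, read from left to right, is a 1,3-dipolar cycloaddition of an azomethine imine to an alkyne.

What must change? C5-C9 and N4-C2 are the new bonds, C5-N3 drops to a single bond, and C9-C2 goes from triple to double. The product holds a five-membered ring with two adjacent nitrogens.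

How high should the barrier be? The forecaster reasoned that the acyl group on N4 would spread the negative charge and make the dipole less reactive. It reasoned that the trifluoromethyl group would lower the empty orbital of the alkyne and speed the reaction. The forecaster expected these two effects to cancel in part. It expected a barrier somewhat below that of an unactivated alkyne.

And the energy of the whole step? The forecaster reasoned that turning the alkyne pi bond and the charge-separated dipole into two sigma bonds should release energy. It expected a further gain from the conjugated double bond of the product. It also expected the lost delocalization between the acyl group and nitrogen to eat part of the gain.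

Now you need one convention: energies are given in electronic energy at ωB97M-V/def2-TZVP//B3LYP-D3(BJ)/def2-SVP in the gas phase and a barrier is counted from the separated molecules, unless something else is named.

So how high is the saddle point? The calculation finds a 5.2 kcal/mol barrier in electronic energy above the separated molecules at ωB97M-V/def2-TZVP//B3LYP-D3(BJ)/def2-SVP in the gas phase.

The blind forecast of 17.0 kcal/mol for the barrier in electronic energy above the separated molecules at ωB97M-V/def2-TZVP//B3LYP-D3(BJ)/def2-SVP in the gas phase proved 11.8 kcal/mol too high.

Is that the only number you can quote for this saddle point? You can go from one kind of energy to the next. Zero-point energy brings a 6.2 kcal/mol barrier in electronic energy with zero-point energy above the separated molecules at ωB97M-V/def2-TZVP//B3LYP-D3(BJ)/def2-SVP in the gas phase. Enthalpy comes next, with a 5.9 kcal/mol barrier in enthalpy above the separated molecules at ωB97M-V/def2-TZVP//B3LYP-D3(BJ)/def2-SVP in the gas phase. What about free energy? Here you meet an 18.5 kcal/mol barrier in free energy (harmonic, 1 atm) above the separated molecules at ωB97M-V/def2-TZVP//B3LYP-D3(BJ)/def2-SVP in the gas phase. Treat the low modes differently and you reach a 19.3 kcal/mol barrier in free energy (low modes after Grimme, 1 atm) above the separated molecules at ωB97M-V/def2-TZVP//B3LYP-D3(BJ)/def2-SVP in the gas phase.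

One choice remains, the standard state. The standard state of a dissolved species is the reference concentration at which its free energy is counted, a fixed amount per volume in place of a fixed pressure. The harmonic treatment on that footing brings a 16.6 kcal/mol barrier in free energy (harmonic, 1 M) above the separated molecules at ωB97M-V/def2-TZVP//B3LYP-D3(BJ)/def2-SVP in the gas phase. With the low modes treated as before, you arrive at a 17.4 kcal/mol barrier in free energy (low modes after Grimme, 1 M) above the separated molecules at ωB97M-V/def2-TZVP//B3LYP-D3(BJ)/def2-SVP in the gas phase.

Where does the step lead? The path shows a reaction energy of -63.8 kcal/mol in electronic energy between the minima at the two ends of the path at ωB97M-V/def2-TZVP//B3LYP-D3(BJ)/def2-SVP in the gas phase. It also shows a reaction energy of -63.5 kcal/mol in electronic energy between the minima at the two ends of the path at B3LYP-D3(BJ)/def2-SVP in the gas phase. The step has a reaction energy of -71.9 kcal/mol in electronic energy between the separate, relaxed molecules of the two sides at ωB97M-V/def2-TZVP//B3LYP-D3(BJ)/def2-SVP in the gas phase.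

The blind forecast of -48.0 kcal/mol for the reaction energy in electronic energy between the separate, relaxed molecules of the two sides at ωB97M-V/def2-TZVP//B3LYP-D3(BJ)/def2-SVP in the gas phase proved 23.9 kcal/mol too high.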